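As drawn, `[CH2:5]=[O+:3][O-:9]` is a chain of three atoms: the methylene carbon C5, the central oxygen O3 with a formal positive charge, and the terminal oxygen O9 with a formal negative charge. Its partner `CC(=O)/[CH:6]=[CH:8]/N(C)C` has a double bond between C6, which bears the acetyl group, and C8, which bears the dimethylamino group. In the product `CC(=O)[C@@H:6]1[CH2:5][O:3][O:9][C@H:8]1N(C)C` these five atoms make up a ring. The new bonds are C5-C6 and O9-C8, and both substituents remain where they were.

From the structures, the forecaster reasoned that the negatively charged O9 would act as the nucleophilic end and that C5 would be the electron-poor one. It reasoned that the amino group should push electron density onto C6 and that C8 should take on electrophilic character. Such a matched pairing was expected to make the climb easy. The forecaster thought that the alkene would nevertheless have to give up its delocalisation with both substituents, so a positive barrier was expected. For the reaction energy, the forecaster argued that two pi interactions would be exchanged for two sigma bonds and that the charge separation of the three-atom partner would be removed. It expected the lost conjugation to trim the release of energy somewhat.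

A convention is needed before any energy is quoted: unless something else is named, an energy here is an electronic energy at ωB97M-V/def2-TZVP on geometries from B3LYP-D3(BJ)/def2-SVP in the gas phase, and a barrier is counted from the separated molecules. For this exo saddle point, with the acetyl carbonyl group s-cis to the reacting double bond beside it, the calculation gives a -9.8 kcal/mol barrier in electronic energy above the separated molecules at ωB97M-V/def2-TZVP//B3LYP-D3(BJ)/def2-SVP in the gas phase. The blind forecast of 6.0 kcal/mol for the barrier in electronic energy above the separated molecules at ωB97M-V/def2-TZVP//B3LYP-D3(BJ)/def2-SVP in the gas phase lies 15.8 kcal/mol over the calculated value. The product side is described by a reaction energy in electronic energy between the separate, relaxed molecules of the two sides at ωB97M-V/def2-TZVP//B3LYP-D3(BJ)/def2-SVP in the gas phase that comes to -63.5 kcal/mol. On that quantity, the blind forecast of -46.0 kcal/mol for the reaction energy in electronic energy between the separate, relaxed molecules of the two sides at ωB97M-V/def2-TZVP//B3LYP-D3(BJ)/def2-SVP in the gas phase lies 17.5 kcal/mol over the calculated value.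

The same saddle point yields further values for the climb when only the method is exchanged: keeping the structures of the saddle point and of the minima on both sides as B3LYP-D3(BJ)/def2-SVP gave them, the barrier in electronic energy above the separated molecules in the gas phase is -12.6 kcal/mol at B3LYP-D3(BJ)/def2-SVP, -12.8 kcal/mol at B3LYP-D3(BJ)/6-31G(d), -9.2 kcal/mol at ωB97X-D/6-311+G(d,p) and -9.8 kcal/mol at ωB97M-V/def2-TZVP. Relative to the method of the geometries, set against B3LYP-D3(BJ)/def2-SVP, B3LYP-D3(BJ)/6-31G(d)//B3LYP-D3(BJ)/def2-SVP moves the barrier, counted from the separated molecules, by 0.2 kcal/mol, which counts as about the same, both in electronic energy in the gas phase. With the range-separated alternative, set against B3LYP-D3(BJ)/def2-SVP, ωB97X-D/6-311+G(d,p)//B3LYP-D3(BJ)/def2-SVP raises the barrier, counted from the separated molecules, by 3.4 kcal/mol, both in electronic energy in the gas phase.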